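Let us begin with what the forecaster had in front of it, which is what we now put on the board: the two sides of the reaction, the bonds that change, the level and the medium. It saw no number of the calculation, no length, no energy and no vibration. We write the step as drawn: `O=[c:1]1[o:7][n:9][c:5](-[c:8]2ccoc2)[o:4]1>>O=[C:1]=[O:7].c1c[c:8]([N:9]=[C:5]=[O:4])co1`. The step drawn here, read from left to right, is a loss of carbon dioxide from a dioxazolone to an isocyanate (the Lossen type).

Let us read the left side slowly. The reactant holds a five-membered ring of two carbons, two oxygens and one nitrogen. Going round it we pass C1, O7, N9, C5 and O4, and O4 closes back onto C1. C1 carries one further oxygen outside the ring. C5 carries a furan ring through its carbon C8. On the right side stand carbon dioxide and an isocyanate whose nitrogen N9 is bonded to C8. Carbon dioxide takes C1, O7 and the outer oxygen, and the isocyanate keeps N9, C5 and O4. The drawing asks for three bonds to break and one to form. C1-O4 breaks and N9-O7 breaks, and the ring opens. C8-C5 breaks and C8-N9 forms: the furan ring moves from C5 to N9.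

What can a mind make of this with only the structures? The forecaster reasoned that the weak nitrogen-oxygen bond would be the trigger. It expected electron deficiency to develop at N9 as that bond stretched. The migrating C8 should answer by sliding toward N9. The forecaster thought the furan ring should stabilise positive character at the migrating carbon through its oxygen. It expected a good migratory aptitude from that, and a barrier reduced relative to an alkyl migrant. The forecaster assumed that the migration would be only partway done at the saddle point. C8-C5 should have lengthened only in part, and the forming C8-N9 should still be long. The forecaster argued that a ring of this kind would need heating to decompose. It reasoned from that toward a figure for the barrier. The forecaster judged the transition state central because bond breaking and bond making should both be partway along.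

Now the calculation. It locates the saddle point with a single imaginary frequency of 389i cm-1.

Take the bond the furan ring has to leave. The reactant starts with C8-C5 at 1.45 Å at the reactant end of the path, and the optimised structure has C8-C5 at 1.50 Å at the transition state. The forecast of 1.75 Å for C8-C5 was 0.25 Å too long.

Next comes the bond the furan ring has to reach. The isocyanate ends with C8-N9 at 1.38 Å at the product end of the path, and the optimised structure has C8-N9 at 2.12 Å at the transition state. The forecast of 2.05 Å for C8-N9 was 0.07 Å too short, which counts as a hit.

That leaves the two ring bonds to the departing fragment. They begin as N9-O7 at 1.41 Å at the reactant end of the path and C1-O4 at 1.38 Å. The structure in front of us has N9-O7 at 1.94 Å at the transition state and C1-O4 at 2.13 Å.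

How high is this pass? Unless something else is named, an energy here is an electronic energy at PBE0-D3(BJ)/def2-SVP on geometries from B3LYP-D3(BJ)/def2-SVP in the gas phase, and a barrier is counted from the minimum at the reactant end of the path. For the step as a whole we get a -38.4 kcal/mol reaction energy in electronic energy between the minima at the two ends of the path at PBE0-D3(BJ)/def2-SVP//B3LYP-D3(BJ)/def2-SVP in the gas phase. The climb comes out as a barrier of 48.0 kcal/mol in electronic energy above the minimum at the reactant end of the path at PBE0-D3(BJ)/def2-SVP//B3LYP-D3(BJ)/def2-SVP in the gas phase. The blind forecast of 31.0 kcal/mol for the barrier in electronic energy above the minimum at the reactant end of the path at PBE0-D3(BJ)/def2-SVP//B3LYP-D3(BJ)/def2-SVP in the gas phase was 17.0 kcal/mol too low.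

For the look of the structure we need a scale. By bond order is meant the Wiberg bond order in the IAO basis, by charge the IAO charge, at B3LYP-D3(BJ)/def2-SVP. On the ring oxygen that stays with the isocyanate we read a charge of -0.30 e on O4 at the reactant end of the path and then a charge of -0.47 e on O4 at the transition state. On the ring oxygen that goes with carbon dioxide we read a charge of -0.21 e on O7 at the reactant end of the path and then a charge of -0.31 e on O7 at the transition state. Within the two fragments the structure shows C5-O4 with a bond order of 1.50 and O7-C1 with a bond order of 1.67.

What moves in the imaginary mode? N9-O7 makes up 43% of the stretching of the four forming and breaking bonds in the imaginary mode, and C1-O4 makes up 38% of the stretching of the four forming and breaking bonds in the imaginary mode. C8-N9 makes up 19% of the stretching of the four forming and breaking bonds in the imaginary mode, and C8-C5 makes up 0% of the stretching of the four forming and breaking bonds in the imaginary mode. Along the path the bonds change in one stage.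

And how far has each bond come? C8-N9 has covered 15% of the way to its product bond order at the transition state, and C8-C5 has covered 18% of the way to its product bond order. N9-O7 has covered 66% of the way to its product bond order, and C1-O4 has covered 80% of the way to its product bond order. On average the four forming and breaking bonds stand at 45% of their change in bond order. The structure carries a synchronicity of 0.58 at the transition state. The blind forecast that the transition state would be central holds: the transition state is central.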